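A: Here is the drawing. `c1cc[c:5]([Cl:3])[c:4]([cH:6]1)-[n:11]1[c:10]([cH:9]c([n:7]1)C(C)(C)O)-[c:2]1[cH:1]cc(s1)-c1cccc(c1)S(=O)(C)=O` Start at the methylsulfonyl group and walk inward.

B: That group sits on a benzene ring, which bonds to a thiophene. The thiophene carbon C2 bonds to C10 of a pyrazole, and N11 beside it carries the chlorophenyl ring through N11-C4. That bond is the moving part.

A: Where do the numbers come from?

B: The source of both energies and geometries is a neural network potential, OrbMol v2.

A: What sits around the moving bond?

B: Next to the axis, C5 bears a chlorine, C6 bears a hydrogen, C10 bears an aryl ring and N7 is bare.

A: What motion does it make?

B: The motion is a biaryl-type turn through the plane.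

A: Which way round does the ring pass?

B: In the flat form C10 lines up with C6, and N7 with C5. A second flat form, C10 beside C5, was left out.

A: The forecast came first, from the drawing alone.

B: The forecaster took the chlorophenyl ring as the turning part and saw that its ortho positions and the flanks of the pyrazole all differed. It judged that chlorine would slide past the lone pair of N7 while H6 pressed on C2, forcing the thienyl ring further out of the pyrazole plane. It supposed that the angles at N11 and C4 would splay to relieve these contacts. It thought regained conjugation would pay back little, as the aryl ring was electron-poor, but that reason is mistaken: an electron-poor ring would, if anything, conjugate better with the lone pair of N11. It reckoned the start would sit far from coplanar yet short of perpendicular, as the ring could stack a little against the thienyl ring. It added the penalties into a moderate barrier, well below the cost of chlorine passing the thienyl side.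

A: Now the calculation.

B: The potential was fitted to ωB97M-V/def2-TZVPD. The twist about N11-C4 moves from about 80° through 1° at the transition state to about 80°. The guess of 70° for the twist at the start was about 10° too narrow.

A: What is the barrier?

B: Barriers start from the first minimum, in gas-phase electronic energy. The path passes through a saddle point 12.1 kcal/mol above the start. The path began from one initial conformer. The guess for the barrier, 7.0 kcal/mol, lay 5.1 kcal/mol too low.

A: And the end of the path?

B: The end lies at 0.7 kcal/mol against the start, which counts as level.

A: What does the geometry do along the way?

B: The torsion C10-N11-C4-C5 measures 178° at the transition state. On the edge where C10 faces C6, the closest contact at the transition state is C2···H6 at 2.21 Å. At the saddle point, where N7 meets C5, N7···Cl3 is down to 2.83 Å. The angle N11-C4-C5 passes from 120° before the turn to 124° at the saddle and to 121° after the turn. At the transition state N11-C4 is 1.43 Å; it is 1.42 Å before the turn and 1.42 Å after the turn. C10-C2 turns as well on the way.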